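Which groups sit on the reacting atoms? In `CC[C:7]#[N+:3][CH2-:9]` an ethyl group sits on C7, and C9 is a methylene end. In `CCC[C:6]#[N:4]` a propyl group sits on C6, and N4 is the terminal atom of the cyano group. The product as drawn is `CCC[C:6]1=[N:4][CH2:9][N:3]=[C:7]1CC`. The step drawn here, read from left to right, is a 1,3-dipolar cycloaddition of a nitrile ylide to a nitrile.

What is each molecule on the left? The ylide is overall neutral and carries two formal charges, positive on N3 and negative on C9, with N3 standing between C7 and C9. The nitrile carries no formal charge.

Which bonds are new on the right? Two bonds form: C7-C6 joins the two carbons that bear the alkyl groups, and C9-N4 joins the methylene end to the nitrile nitrogen.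

Which bonds are gone? No bond breaks as drawn. C6-N4, a triple bond on the left, is a double bond on the right, and the carbon-nitrogen triple bond of the ylide is a double bond there too.

What is the product? It is a single uncharged molecule with a five-membered ring of three carbons and two nitrogens, and C9 lies between N3 and N4.

All energies are electronic energies in the gas phase; a reaction energy is the difference between the separate, relaxed molecules of the two sides; both levels are run on one set of geometries, from B3LYP-D3(BJ)/def2-SVP. For this step the calculation gives a reaction energy of -61.7 kcal/mol at B3LYP-D3(BJ)/def2-SVP and of -55.3 kcal/mol at B3LYP-D3(BJ)/def2-TZVP; the shift is +6.4 kcal/mol. For this class (39 counted steps), the median shift is +6.0 kcal/mol, with eight of ten between +5.2 kcal/mol and +6.6 kcal/mol; among those counted, this step lies inside that span. For a further step in this class, its reaction energy at B3LYP-D3(BJ)/def2-SVP plus 6.0 kcal/mol stands for the one at B3LYP-D3(BJ)/def2-TZVP; 0.8 kcal/mol is the margin, that span's farthest reach from its median; the margin tells how well the one level can stand in for the other in this class, not how accurate either is. On this step: -61.7 kcal/mol plus 6.0 kcal/mol gives -55.7 kcal/mol; the calculation at B3LYP-D3(BJ)/def2-TZVP has -55.3 kcal/mol, a gap of 0.4 kcal/mol, inside the margin. B3LYP-D3(BJ)/def2-TZVP puts this step's reaction energy too high: on the same geometries ωB97M-V/def2-TZVP gives -64.4 kcal/mol.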